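`O=[N+]([O-])c1cccc([N:5]=[N+:7]=[N-:8])c1.C[C:2]#[CH:6]`

Two bonds have to be made, N5-C6 and N8-C2, and the triple bond C6-C2 has to give way to a ring bond: `O=[N+]([O-])c1cccc([N:5]=[N+:7]=[N-:8])c1.C[C:2]#[CH:6]>>C[c:2]1[n:8][n:7][n:5](-c2cccc([N+](=O)[O-])c2)[cH:6]1`. The step drawn here, read from left to right, is a 1,3-dipolar cycloaddition of an azide to an alkyne.

Notes to self on the partners. The azide is a chain of three nitrogens, drawn with two double bonds. N5 is the inner end and carries the aryl group, N7 is the middle atom with the formal plus charge, and N8 is the outer end with the formal minus charge. The aryl group is a benzene ring with a nitro group meta to N5. The alkyne is propyne. C2 is its internal carbon and carries the methyl group; C6 is its terminal carbon and carries the one hydrogen.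

Which end meets which, as drawn: the aryl-bearing N5 pairs with the hydrogen-bearing C6, and the bare outer N8 pairs with the methyl-bearing C2. Two molecules go in, one comes out, and every atom of both partners is in it.

New in the product is a five-membered ring of three nitrogens and two carbons, closed by N5-C6 and N8-C2. In that ring N5 bears the aryl group, C6 its hydrogen and C2 its methyl group, while N7 and N8 bear nothing beyond their ring neighbours. The formal charges on N7 and N8 are gone from the drawing.

Measured from the separated molecules, the two barriers share one level, B3LYP-D3(BJ)/def2-SVP in the gas phase, which also gave geometries and harmonic frequencies; in this class two molecules meet at the saddle point. At absolute zero the vibrations still hold energy, the zero-point energy; its change up to the saddle point corrects the electronic barrier. This step has an electronic barrier of 14.9 kcal/mol; with zero-point energy it stands at 15.6 kcal/mol: a correction of +0.7 kcal/mol. Four in five of 177 counted steps of the class show a correction from +0.5 kcal/mol to +0.9 kcal/mol, median +0.7 kcal/mol; this step's correction lies inside that range. With only the electronic barrier of a further step in hand: add 0.7 kcal/mol, keep 0.2 kcal/mol as margin; at least four of five counted steps lay inside. 14.9 kcal/mol plus 0.7 kcal/mol makes 15.6 kcal/mol; computed: 15.6 kcal/mol; the gap, 0.0 kcal/mol, lies inside the margin.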